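`C=[C:4](C)[C@H:6](C)[CH2:2][NH:1]N`

How far does the barrier of one step differ when I take the same saddle point to other levels of theory?

Begin with the ring of four atoms at the saddle point, N1, C2, C6 and C4, the reacting atoms of this step: `C=[C:4](C)[C@H:6](C)[CH2:2][NH:1]N>>C[CH:6]=[CH2:2].C=[C:4](C)[NH:1]N`. Let us read the left side atom by atom. N1 carries a second nitrogen and is bonded to the methylene carbon C2. C2 is bonded to C6, which bears a methyl group, and C6 is bonded to C4, which bears a methyl group of its own and a terminal methylene joined by a double bond. On the right side stand two separate molecules, `[CH2:2]=[CH:6]C` and `C=[C:4](C)[NH:1]N`. Hold the two sides against each other and the changes can be read off. N1-C4 forms. C6-C4 breaks. C2-N1 breaks. C6-C2 rises to a double bond. Thus one bond forms and two break, while every hydrogen stays on its atom. The nitrogen end has passed from C2 to C4, and C2 and C6 leave as a molecule of their own.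

The saddle point and the minima on both sides were optimised at B3LYP-D3(BJ)/def2-SVP, and each other level here is a single point on those structures. That leaves plain questions. What does going from the level of the structures to each other level do to the barrier, and by how much? How high does the barrier then stand at each level? And what becomes of the reaction energy? The level is B3LYP-D3(BJ)/def2-SVP in the gas phase and the energies are given in electronic energy, unless something else is named; a barrier is counted from the minimum at the reactant end of the path.

Take the shifts one level at a time. The basis set stays the same in the step to B3LYP/def2-SVP, and there in electronic energy in the gas phase, the change from B3LYP-D3(BJ)/def2-SVP to B3LYP/def2-SVP//B3LYP-D3(BJ)/def2-SVP raises the barrier, counted from the minimum at the reactant end of the path, by 1.4 kcal/mol. Both the functional and the basis set are different at M06-2X/def2-TZVP, where in electronic energy in the gas phase, the change from B3LYP-D3(BJ)/def2-SVP to M06-2X/def2-TZVP//B3LYP-D3(BJ)/def2-SVP raises the barrier, counted from the minimum at the reactant end of the path, by 2.8 kcal/mol. The same basis set serves ωB97M-V/def2-TZVP, with a functional of its own, and for this level in electronic energy in the gas phase, the change from B3LYP-D3(BJ)/def2-SVP to ωB97M-V/def2-TZVP//B3LYP-D3(BJ)/def2-SVP raises the barrier, counted from the minimum at the reactant end of the path, by 3.4 kcal/mol.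

Now the barriers themselves, beginning from the level of the structures: in the calculation, keeping the structures of the saddle point and of the minima on both sides as B3LYP-D3(BJ)/def2-SVP gave them, the barrier in electronic energy above the minimum at the reactant end of the path in the gas phase is 75.6 kcal/mol at B3LYP-D3(BJ)/def2-SVP, 77.0 kcal/mol at B3LYP/def2-SVP, 78.4 kcal/mol at M06-2X/def2-TZVP and 79.0 kcal/mol at ωB97M-V/def2-TZVP.

Now the two ends of the path, in the same order of levels. The calculation opens with a reaction energy in electronic energy between the minima at the two ends of the path at B3LYP-D3(BJ)/def2-SVP in the gas phase that comes to 9.6 kcal/mol. Next comes a reaction energy in electronic energy between the minima at the two ends of the path at B3LYP/def2-SVP//B3LYP-D3(BJ)/def2-SVP in the gas phase that comes to 7.2 kcal/mol. After that stands a reaction energy in electronic energy between the minima at the two ends of the path at M06-2X/def2-TZVP//B3LYP-D3(BJ)/def2-SVP in the gas phase that comes to 10.4 kcal/mol. The series closes with a reaction energy in electronic energy between the minima at the two ends of the path at ωB97M-V/def2-TZVP//B3LYP-D3(BJ)/def2-SVP in the gas phase that comes to 10.7 kcal/mol.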